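What do the two reactants in `O=c1o[cH:4][cH:3][cH:6][cH:9]1.CC[C:8](C=O)=[CH2:2]>>CC[C@:8]1(C=O)[C@@H:4]2OC(=O)[C@@H:9]([CH:6]=[CH:3]2)[CH2:2]1` carry at their reacting atoms, and which bonds are new or changed on the product side?

In `O=c1o[cH:4][cH:3][cH:6][cH:9]1`, C4 carries one hydrogen and is bonded to the ring oxygen, while C9 carries one hydrogen and is bonded to the ring carbonyl carbon. In `CC[C:8](C=O)=[CH2:2]`, C2 is a methylene end, and C8 carries an ethyl group and a formyl group.

As drawn, from left to right, this step is a Diels-Alder reaction of a 2-pyrone with an alkene.

The pyrone ring has six members, one of them oxygen. The product `CC[C@:8]1(C=O)[C@@H:4]2OC(=O)[C@@H:9]([CH:6]=[CH:3]2)[CH2:2]1` is a bicyclic lactone. Two new bonds stand on its side: C9-C2 forms and C4-C8 forms, joining the ends of the carbon chain C4, C3, C6, C9 to the two alkene carbons. No bond breaks as drawn. C2-C8 drops to a single bond, C9-C6 drops to a single bond and C3-C4 drops to a single bond, while C6-C3 rises to a double bond. In the product, C8 is bonded to the ethyl group, the formyl group, C2 and C4. The product holds a new six-membered carbon ring, and the oxygen and the carbonyl carbon of the pyrone span it as a two-atom bridge.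

One set of geometries, optimised at B3LYP-D3(BJ)/def2-SVP, serves both levels; reaction energies are differences between the separate, relaxed molecules of the two sides; the comparison is of electronic energies in the gas phase.

This step's reaction energy is -20.6 kcal/mol at B3LYP-D3(BJ)/def2-SVP and -13.8 kcal/mol at B3LYP-D3(BJ)/def2-TZVP; the shift is +6.8 kcal/mol.

Over 317 counted steps of this class, the shift has its median at +7.0 kcal/mol; +6.2 kcal/mol to +8.4 kcal/mol holds eight of ten; among those counted, this step lies inside that span.

As to a further step of the class, the reaction energy at B3LYP-D3(BJ)/def2-TZVP is estimated as the one at B3LYP-D3(BJ)/def2-SVP plus 7.0 kcal/mol, allowing 1.4 kcal/mol (how far that span reaches from its median); such a margin covers the move from one level to the other and says nothing of the error left at the second.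

For this step the rule yields -20.6 kcal/mol plus 7.0 kcal/mol, that is -13.6 kcal/mol; the calculation at B3LYP-D3(BJ)/def2-TZVP has -13.8 kcal/mol, 0.2 kcal/mol away, inside the margin. On the same geometries the more reliable ωB97M-V/def2-TZVP gives this step a reaction energy of -26.5 kcal/mol.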